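`O=[N+]([O-])/[CH:9]=[CH:7]/[CH2:2][SiH3:8]>>O=[N+]([O-])[C@H:9]([CH:7]=[CH2:2])[SiH3:8]`

`FC(F)(F)c1ccc(/[CH:9]=[CH:7]/[CH2:2][SiH3:8])cc1>>FC(F)(F)c1ccc([C@@H:9]([CH:7]=[CH2:2])[SiH3:8])cc1`

One class holds both reactions shown: taken from left to right as drawn, either one is a 1,3-silyl shift of an allylsilane.

Same in the nitro member and the 4-(trifluoromethyl)phenyl member: a three-carbon chain, C2, C7 and C9, and a silyl group whose silicon is Si8. Left-hand side of each reaction: Si8 sits on C2, a methylene carbon, and the alkene is C7-C9. Right-hand side: an isomer of that molecule, with Si8 on C9 and C2 as a terminal methylene end. Bond changes, identical for the two members: Si8-C9 forms, Si8-C2 breaks, C2-C7 rises to a double bond, C7-C9 drops to a single bond. Note for later: the right-hand C9 carries four different substituents (hydrogen, Si8, C7 and the varied group), so it is a stereocentre as drawn.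

The one thing changed is the group on C9, an atom whose bonds change, and it sits there on both sides. In the nitro member it is a nitro group, with its nitrogen bonded directly to C9. In the 4-(trifluoromethyl)phenyl member it is a phenyl ring bonded to C9 through one ring carbon, with the trifluoromethyl group on the ring carbon opposite that one.

Which member has the lower, that is the more negative, reaction energy is said only for differences above 1.0 kcal/mol; at neither level is a structure relaxed again: reactants and products stand as optimised at B3LYP-D3(BJ)/def2-SVP; what is compared throughout is the electronic reaction energy in the gas phase; a reaction energy is, for both members, the difference between the reactant and the product, each at its lowest located minimum, left-hand side subtracted from right-hand side.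

At M06-2X/def2-TZVP the nitro member shows a reaction energy of 3.2 kcal/mol, the 4-(trifluoromethyl)phenyl member one of 5.1 kcal/mol: a difference of 1.9 kcal/mol, and the nitro member lies lower.

The nitro member has a reaction energy of 3.3 kcal/mol at ωB97M-V/def2-TZVP, the 4-(trifluoromethyl)phenyl member one of 4.5 kcal/mol: the nitro member is lower in reaction energy by 1.2 kcal/mol.

The 4-(trifluoromethyl)phenyl member's reaction energy less the nitro member's equals the energy of an exchange on paper, in which the 4-(trifluoromethyl)phenyl member's reaction runs forwards and the nitro member's backwards.

Putting ωB97M-V/def2-TZVP in place of M06-2X/def2-TZVP shifts the nitro member's reaction energy by +0.1 kcal/mol and the 4-(trifluoromethyl)phenyl member's by -0.6 kcal/mol; the difference reads +1.9 kcal/mol at M06-2X/def2-TZVP and +1.2 kcal/mol at ωB97M-V/def2-TZVP and so changes by 0.7 kcal/mol.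

Within the class (257 counted pairs from 198 reactions), signs aside, the median is 0.5 kcal/mol for a reaction energy's shift and 0.2 kcal/mol for a difference's change, and 0.6 kcal/mol bounds the change in eight pairs out of ten; 129 pairs can be ranked at M06-2X/def2-TZVP, and at ωB97M-V/def2-TZVP the ranking is unchanged in 103, reversed in none and lost, as too close, in 26; this pair was itself counted for the class.

On a further pair from this class, the difference at ωB97M-V/def2-TZVP can be put equal to the one at M06-2X/def2-TZVP, a rule that is off by 0.6 kcal/mol or less eight times out of ten; in 103 of the 129 ranked pairs the lower member stays the same; one reaction energy alone shifts by 0.5 kcal/mol in the median, at least double the 0.2 kcal/mol of a difference; whether either level is right in itself, these counts do not say.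

Held against that rule, this pair's difference changes by 0.7 kcal/mol, outside the rule's 0.6 kcal/mol; at M06-2X/def2-TZVP as at ωB97M-V/def2-TZVP, the lower reaction energy belongs to the nitro member.

How often such an estimate holds was counted on some computed cases of the class; for further cases it may hold less often.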